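`CC(N)(O)[CH2:8][CH3:1].[CH:2]#[CH:9]`

Both members bring the same two partners side by side: a saturated chain that carries H8 on C8 and H1 on C1, and acetylene with its two carbons C9 and C2. The first member is `CC(N)(O)[CH2:8][CH3:1].[CH:2]#[CH:9]>>CC(N)(O)[CH:8]=[CH2:1].[CH2:2]=[CH2:9]`, the second `NC(N)(O)[CH2:8][CH3:1].[CH:2]#[CH:9]>>NC(N)(O)[CH:8]=[CH2:1].[CH2:2]=[CH2:9]`. Read off the drawn structures, C9-H8 forms and C2-H1 forms, while C8-H8 breaks and H1-C1 breaks. C8-C1 rises to a double bond, and C9-C2 drops to a double bond. At the saddle point the reacting atoms form a ring of six atoms. The one change lies in the group on C8. That group is a quaternary carbon bearing a hydroxy group and an amino group in both members; its remaining place is taken by a methyl group in the 1-amino-1-hydroxyethyl member and by another amino group in the diamino(hydroxy)methyl member. The exchanged group is thus bonded to no reacting atom: it stands one carbon away from C8, and two from C1.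

From the structures alone, the forecaster expected an effect that would reach C8 mainly by induction through the intervening carbon. The forecaster reasoned that a second amino group in place of the methyl group would pull electron density away from C8 and from C8-H8. It pictured the transferred hydrogens as somewhat hydride-like, so that a poorer donor carbon should give up H8 less willingly. The forecaster also thought that the reactant with more heteroatoms might be stabilised internally beyond its transition state. The forecaster therefore expected the 1-amino-1-hydroxyethyl member to have the lower barrier, and it expected the margin to be narrow.

On the convention of the energies: what follows is electronic energy at B3LYP-D3/TZVP in the gas phase wherever nothing else is named, with each barrier counted from the separate reactants, each as the data set optimised it on its own. The energies are the RGD1 data set's own, at B3LYP-D3/TZVP; the set assigned each saddle point to its reaction with a trained classifier and reports no path followed from any of them at a DFT level; bond orders and charges are ours, at B3LYP-D3(BJ)/def2-SVP on the data set's geometries. On the ranking of the two barriers, the blind forecast that the 1-amino-1-hydroxyethyl member would have the lower barrier holds: the barrier in electronic energy at B3LYP-D3/TZVP in the gas phase (above the separate reactants, each as the data set optimised it on its own) for the diamino(hydroxy)methyl member, 44.2 kcal/mol, is higher than that for the 1-amino-1-hydroxyethyl member, 41.7 kcal/mol. The blind forecast of 1.5 kcal/mol for the gap by which the 1-amino-1-hydroxyethyl member would lie below the other, both barriers taken in electronic energy at B3LYP-D3/TZVP in the gas phase (above the separate reactants, each as the data set optimised it on its own), came out 1.0 kcal/mol too small, which counts as a hit. Stated from one member to the other, the barrier in electronic energy at B3LYP-D3/TZVP in the gas phase (above the separate reactants, each as the data set optimised it on its own) of the diamino(hydroxy)methyl member lies 2.5 kcal/mol above that of the 1-amino-1-hydroxyethyl member.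

Next come the two saddle points, and here bond orders are Wiberg bond orders in the IAO basis, at B3LYP-D3(BJ)/def2-SVP on the data set's geometries. The varied group stands on C8. The bond to ask about at this point is C8-H8, set beside its partner on C1. In the 1-amino-1-hydroxyethyl member, C8-H8 at the transition state of the 1-amino-1-hydroxyethyl member, 1.33 Å, and H1-C1, 1.32 Å, are about the same, and C8-H8 and H1-C1 are about equally far along at the transition state of the 1-amino-1-hydroxyethyl member. In the diamino(hydroxy)methyl member, C8-H8 at the transition state of the diamino(hydroxy)methyl member, 1.32 Å, and H1-C1, 1.33 Å, are about the same, and at the transition state of the diamino(hydroxy)methyl member, C8-H8 and H1-C1 are about equally far along. The new bonds to the acetylene carbons are the other side of the ring. For the methyl-bearing case, C9-H8 at the transition state of the 1-amino-1-hydroxyethyl member, 1.41 Å, and C2-H1, 1.42 Å, are about the same, and C2-H1 at the transition state of the 1-amino-1-hydroxyethyl member, 1.42 Å, is longer than C8-H8, 1.33 Å. For its counterpart, C9-H8 at the transition state of the diamino(hydroxy)methyl member, 1.41 Å, and C2-H1, 1.39 Å, are about the same, and C8-H8 at the transition state of the diamino(hydroxy)methyl member, 1.32 Å, is shorter than C2-H1, 1.39 Å. Set side by side, the two members are about the same in the C9-H8 distance, the C2-H1 distance, the C8-H8 distance, the H1-C1 distance, the mean share of their change in bond order that the four forming and breaking bonds have made and the synchronicity, all at the transition state; moreover, the transition state is central in both members. What remains is the product side, where the reaction energy in electronic energy at B3LYP-D3/TZVP in the gas phase (between the molecules of the two sides, each as the data set optimised it on its own) for the 1-amino-1-hydroxyethyl member, -12.5 kcal/mol, is lower than that for the diamino(hydroxy)methyl member, -7.7 kcal/mol.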